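Begin at the reactant end of the path, before any bond has started to change. You have the reaction in front of you, with its reacting atoms labelled: `COC(=O)O[C:2]1=[CH:5][C@@H:7]([Si:4](C)(C)C)[CH:6]=[CH:1]1>>COC(=O)O[C:2]1=[CH:1][C@H:6]([Si:4](C)(C)C)[CH:7]=[CH:5]1`. The step drawn here, read from left to right, is a [1,5]-sigmatropic shift of a silyl group around a cyclopentadiene ring.

What do you see on the left? A ring of five carbon atoms with two double bonds in it. C2 is double-bonded to C5, and C6 is double-bonded to C1. C7 is the one saturated carbon of the ring, joined to C5 on one side and to C6 on the other. It carries a hydrogen and the trimethylsilyl group, whose silicon atom is Si4.

What sits on the other ring atoms? C2 bears the methyl carbonate group, attached through an oxygen, and it carries no hydrogen. C5, C6 and C1 each carry one hydrogen. C2 is thus a direct neighbour of C5 and of C1, and it lies two bonds from C7 through C5 and two bonds from C6 through C1.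

Now look at the right-hand side. Where has the silicon gone? Si4 sits on C6, and C6 carries a hydrogen and the trimethylsilyl group. The new bond is Si4-C6, and Si4-C7 is lost. So one bond forms and one breaks.

And the double bonds of the ring? C7-C5 rises to a double bond, and C1-C2 rises to a double bond. C2-C5 drops to a single bond, and C6-C1 drops to a single bond. The ring keeps its five atoms and its two double bonds, which have moved to new positions around it. C2 still bears the methyl carbonate group, and every bond of that group stays as drawn.

Now strip the labels and compare the two sides. You find the same ring, the same two groups and the same connections, and the two structures differ in the handedness drawn at the carbon that bears silicon.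

How far a bond has come means the share that it has made of its change in Wiberg bond order between the path's two ends; energies are electronic, at B3LYP-D3(BJ)/def2-SVP, in the gas phase, counted from the minimum at the reactant end of the path. This step's barrier is 15.1 kcal/mol and its reaction energy +0.7 kcal/mol. The saddle point has Si4-C6 at 2.21 Å (bond order 0.39) and Si4-C7 at 2.23 Å (bond order 0.36). There the two forming and breaking bonds have come 52% of their way on the mean; in its class, 152 steps computed alike, the median is 51% and eight of ten lie between 49% and 54%: this step lies inside that span. Of these steps the half with a reaction energy of +1.4 kcal/mol or under has its saddle points at a median of 50%, the other half at 52%: in this class the bonds have come less far at the saddle points of the steps with the lower reaction energies; this step is of the half with the lower reaction energies. Three classes, computed alike and ordered by their median reaction energies, each with that median and, behind it, the median of how far the bonds have come at its saddle points: 273 steps of the kind a 1,3-dipolar cycloaddition of a nitrile imine to an alkene: -56.0 kcal/mol, 23%; 415 steps of the kind a 1,3-dipolar cycloaddition of a nitrone to an alkene: -20.9 kcal/mol, 39%; this step's own class, 152 steps: +1.4 kcal/mol, 51%. Within 3 points of the median of this step's class: there lie eight of ten or more of its steps, and so much a next step of the class has to allow for; less far the lower that next step's reaction energy.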